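The first partner, `CC(=O)[N-:9][N+:7](C)=[CH2:4]`, carries its formal charges on neighbouring nitrogens. N7 is drawn positive, bears a methyl group and is doubly bonded to the methylene carbon C4. N9 is drawn negative and is attached to an acetyl group. The three atoms C4, N7 and N9 form a chain whose two ends are the reacting sites. The second partner, `CO[C:8]#[CH:3]`, is an alkyne with unlike ends: C8 bears a methoxy group, while C3 bears only a hydrogen.

The product, `CO[C:8]1=[CH:3][CH2:4][N:7](C)[N:9]1C(C)=O`, is a five-membered ring. To build it, the methylene carbon joins the unsubstituted alkyne carbon, so that C4-C3 forms. The acylated nitrogen joins the carbon that carries the methoxy group, so that N9-C8 forms. Within the drawn structures C4-N7 drops to a single bond, and the triple bond C3-C8 becomes the double bond of the ring. The methyl group stays on N7, the acetyl group on N9 and the methoxy group on C8 throughout.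

The drawings leave several matters open. Where on the path does the energy reach its top, and how high is it? Do the carbon-carbon and the nitrogen-carbon bond close in step, or does one of them go ahead of the other? How do the two contacts stand once the energy has come back to the height of the starting complex?

Two conventions are needed for what comes next. For energies, the level is B3LYP-D3(BJ)/def2-SVP in the gas phase and the energies are given in electronic energy, unless something else is named; a barrier is counted from the complex of the two partners. For the electronic descriptors, the charges are IAO charges and the bond orders are of Wiberg's kind, in the IAO basis.

The natural place to begin is near the top of the profile, where the two contacts between the partners can be set side by side. In the calculation, 24% into the stretch of the path in which the bonds change, the electronic energy at B3LYP-D3(BJ)/def2-SVP in the gas phase stands at 9.1 kcal/mol above the complex of the two partners; C4-C3 is 2.22 Å long (bond order 0.28), N9-C8 is 2.57 Å long (0.13). The height of the climb itself is given as a 9.2 kcal/mol barrier in electronic energy above the complex of the two partners at B3LYP-D3(BJ)/def2-SVP in the gas phase. A single-point evaluation on the same geometries yields a 12.3 kcal/mol barrier in electronic energy above the complex of the two partners at ωB97M-V/def2-TZVP//B3LYP-D3(BJ)/def2-SVP in the gas phase.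

Beyond the top, the thing to watch is again the pair of contacts, one at the methylene end of the chain and one at the nitrogen end, each with its length and its bond order. The computed path shows that 49% into the stretch of the path in which the bonds change, the electronic energy at B3LYP-D3(BJ)/def2-SVP in the gas phase stands at 1.2 kcal/mol below the complex of the two partners; C4-C3 is 1.75 Å long (bond order 0.76), N9-C8 is 2.33 Å long (0.35).

What remains is the question of sequence, which concerns the whole path and is settled by following both bond orders from the reactant end to the product end. On that measure, along the path N9-C8 lags behind C4-C3.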